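I look at the drawings. One diene is `C=CC(=C)S(C)(=O)=O`, the other is `C=CC(=C)OC(C)=O`, and both meet `C=CC=O`. The labelled reaction of the methylsulfonyl member is `CS(=O)(=O)[C:8]([CH:6]=[CH2:7])=[CH2:4].O=C[CH:9]=[CH2:1]>>CS(=O)(=O)[C:8]1=[CH:6][CH2:7][CH2:1][C@@H:9](C=O)[CH2:4]1`, and the acetoxy member differs from it in one group. That group sits on C8. C8 is an inner carbon of the diene, bonded to C4 and C6. It forms no new bond of its own. C4 does: C4-C9 forms. At the other end of the diene, C7-C1 forms. The group stands on a reacting atom, next to one end of the new bonding.

I write down what is open. What does the swap from methylsulfonyl to acetoxy do to the barrier? Does C4-C9 respond, the bond beside the group? Does C7-C1, at the far end? What happens to the charge on C4?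

Energies now. Barriers are counted from the separated molecules; unless something else is named they are given in electronic energy, in the gas phase, at ωB97M-V/def2-TZVP//B3LYP-D3(BJ)/def2-SVP. In the calculation, going from the methylsulfonyl member to the acetoxy member raises the barrier in electronic energy above the separated molecules at ωB97M-V/def2-TZVP//B3LYP-D3(BJ)/def2-SVP in the gas phase by 1.5 kcal/mol, from 13.8 kcal/mol to 15.3 kcal/mol.

Now each transition state. The bond orders are of Wiberg's kind, in the IAO basis and the charges are IAO charges, at B3LYP-D3(BJ)/def2-SVP. I start with the bond beside the group, C4-C9, and hold it against C7-C1. Which of the two has come further? C7-C1 is further along than C4-C9 at the transition state of the methylsulfonyl member. I check the acetoxy member the same way. At the transition state of the acetoxy member, C4-C9 is less advanced than C7-C1. Where on the path do they stand? Here the transition state is early in both members. I go through the remaining reacting atoms and the evenness of the bond changes. For these, the two members are about the same in the mean share of their change in bond order that the two forming bonds have made, the charge on C7, the charge on C1, the charge on C9 and the synchronicity, all at the transition state.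

Where does the step end? The products are the six-membered rings `CS(=O)(=O)[C:8]1=[CH:6][CH2:7][CH2:1][C@@H:9](C=O)[CH2:4]1` and `CC(=O)O[C:8]1=[CH:6][CH2:7][CH2:1][C@@H:9](C=O)[CH2:4]1`, each with its ring double bond between C6 and C8. The reaction energy in electronic energy between the separate, relaxed molecules of the two sides at ωB97M-V/def2-TZVP//B3LYP-D3(BJ)/def2-SVP in the gas phase for the methylsulfonyl member, -50.5 kcal/mol, is lower than that for the acetoxy member, -48.4 kcal/mol.

I take one more look at the barriers. The barrier in electronic energy above the separated molecules at B3LYP-D3(BJ)/def2-SVP in the gas phase for the methylsulfonyl member, 6.3 kcal/mol, is lower than that for the acetoxy member, 7.9 kcal/mol.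

Back to C4, the atom bonded to C8. The charge on C4 at the transition state of the methylsulfonyl member, -0.24 e, is more positive than that at the transition state of the acetoxy member, -0.29 e. Does the charge on C4 go along with the barrier here? In this pair the lower barrier in electronic energy above the separated molecules at ωB97M-V/def2-TZVP//B3LYP-D3(BJ)/def2-SVP in the gas phase goes with the less negative charge on C4 at the transition state.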